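Step for later, reading the groups off the drawing: `N#CC[C@@H:7]1[CH:2]=[CH:4][C:1]1=O>>N#CC/[CH:7]=[CH:2]\[CH:4]=[C:1]=O`. C7 bears the cyanomethyl group and is the drawn stereocentre, and its ring neighbour C1 is the carbonyl carbon. As drawn, from left to right, this step is an electrocyclic ring opening of a cyclobutenone to a vinylketene. The reactant is a four-membered carbon ring holding the ketone and one double bond. The product is an open chain with the ketene at one end and the cyanomethyl group at the other. C1-C7 breaks, and it is the one bond lost outright. No new pair of atoms gets bonded on the product side; the changes between the remaining chain atoms are changes of bond type. C2-C7 rises to a double bond, C1-C4 rises to a double bond, and C4-C2 drops to a single bond. C1 ends up carrying two double bonds in a row. The stereocentre at C7 is gone, and the new double bond at C7 is drawn with the cyanomethyl group and C4 on the same side.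

Throughout this class one molecule becomes another; for both reaction energies the reactant side's energy is taken off the product side's: a difference between the reactant and the product, each at its lowest located minimum; energies, geometries and harmonic frequencies alike come from B3LYP-D3(BJ)/def2-SVP, gas phase. This step has an electronic reaction energy of -5.6 kcal/mol; with zero-point energy it stands at -6.5 kcal/mol: a correction of -0.9 kcal/mol. Every vibration keeps some energy even at absolute zero, its zero-point energy; as many molecules leave as entered, and what changes is how stiff the vibrations are. Over all 14,077 computed steps in which one molecule becomes another, whatever their class, none larger than 26 non-hydrogen atoms, the median correction is 0.0 kcal/mol, four in five from -0.9 kcal/mol to +1.8 kcal/mol; for any such step of a class not counted here the electronic reaction energy stands as the estimate; margin 1.8 kcal/mol. In this class by itself 919 steps are counted: a median correction of -1.0 kcal/mol, with four in five from -1.3 kcal/mol to -0.6 kcal/mol; this step's own correction lies inside that range. The finer rule puts the reaction energy with zero-point energy of a further step of the class at its electronic reaction energy less 1.0 kcal/mol, margin 0.4 kcal/mol, as far as that range reaches from the median; what the margin covers is the correction's spread, not the error of a reaction energy. On this step the coarser rule adds nothing: -5.6 kcal/mol against -6.5 kcal/mol computed, 0.9 kcal/mol apart, inside the coarser rule's margin of 1.8 kcal/mol. With the class's median instead, -5.6 kcal/mol less 1.0 kcal/mol makes -6.6 kcal/mol, 0.1 kcal/mol away from the computed -6.5 kcal/mol, inside the class's margin of 0.4 kcal/mol; on this step the class's rule is the closer of the two.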